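What could the forecaster see? Only the drawn structures, the list of changing bonds, the level and the medium. It saw no energy, no length and no bond order from the calculation. I keep that in mind and go through the same material.

The reactant is `[H]/N=[C:9](/N)[N:4](C)/[C:7](N)=[CH:8]/N`. The product is `[H]/N=[C:9](/N)[C@@H:8](N)/[C:7](N)=[N:4]\C`. I read the bonds off these two drawings. In the reactant C9 is bonded to N4. In the product C9 is bonded to C8. So C9-N4 breaks and C8-C9 forms. C8-C7 drops to a single bond. C7-N4 rises to a double bond. The reacting atoms are C9, N4, C7 and C8, and they form a ring of four atoms at the saddle point. One molecule on each side.

Now the forecaster's reasoning. The forecaster reasoned that a shift of a carbon group through so small a ring should be costly, because the migrating carbon would have to bond partly to both termini at once. It thought that the substituents would help. The forecaster pictured C8 as a strongly nucleophilic carbon that could attack C9 much like an intramolecular addition. It reasoned that the nitrogens on C9 should let that carbon tolerate positive character as its bond to N4 lengthens. The forecaster concluded that the step would have ionic character, and that this should bring the barrier below that of an unactivated hydrocarbon shift, though it expected no small value. On geometry, the forecaster expected both partial bonds to be long and roughly balanced. It reasoned that the forming bond should be the longer of the two, because carbon-carbon bonds are longer and because it thought this bond would form later. The forecaster judged that the transition state would be central.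

I turn to the calculation, geometry before energy. The saddle point shows C9-N4 at 1.55 Å and C8-C9 at 1.95 Å at the transition state. Before I speak of bond orders I fix the terms: bond orders are Wiberg bond orders in the IAO basis and charges are IAO charges, at B3LYP-D3(BJ)/def2-SVP on the data set's geometries. The calculation gives a bond order of 0.79 for C9-N4 at the transition state and a bond order of 0.49 for C8-C9. The two flanking bonds come with a bond order of 1.11 for C8-C7 and a bond order of 1.42 for C7-N4. On how far each has come: C9-N4 stands at 29% of its change in bond order, and C8-C9 stands at 51% of its change in bond order. The partial bonds are less evenly balanced than the forecaster expected. On the pair compared: at the transition state, C8-C9 is further along than C9-N4. The forecaster's guess that C8-C9 would form later does not hold. On the mean: on average the two forming and breaking bonds stand at 40% of their change in bond order at the transition state.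

What about the charges that the ionic picture asks about? The calculation gives a charge of 0.31 e on C9, a charge of -0.18 e on C8 and a charge of -0.15 e on N4.

Now I need energies, and a convention for them: unless something else is named, an energy here is an electronic energy at B3LYP-D3/TZVP in the gas phase, and a barrier is counted from the reactant as the data set optimised it on its own. Bond orders and charges are ours, at B3LYP-D3(BJ)/def2-SVP on the geometries of the RGD1 data set; the energies are that set's own, at B3LYP-D3/TZVP; the set assigned the saddle point to this reaction with a trained classifier, and it reports no path followed from it at a DFT level. The data set lists this step in the opposite direction: the side told here as the reactant is the one that it lists as the product, and the barrier told here is counted from the data set's own energies of the saddle point and of that side.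

How high is the climb? The calculation gives a barrier in electronic energy at B3LYP-D3/TZVP in the gas phase (above the reactant as the data set optimised it on its own) that comes to 50.3 kcal/mol. For the two sides set against each other, it gives a reaction energy of -13.6 kcal/mol in electronic energy at B3LYP-D3/TZVP in the gas phase (between the molecules of the two sides, each as the data set optimised it on its own). For the way back it gives a reverse barrier of 63.9 kcal/mol in electronic energy at B3LYP-D3/TZVP in the gas phase (above the product as the data set optimised it on its own).

I go through the verdicts item by item. On the breaking bond: the blind forecast of 2.00 Å for C9-N4 at the transition state is 0.45 Å longer than the calculated value. On the forming bond: the forecast of 2.15 Å for C8-C9 is 0.20 Å longer than the calculated value. On the position of the saddle point: the blind forecast that the transition state would be central does not hold: this is an early transition state. On the barrier: the blind forecast of 32.0 kcal/mol for the barrier in electronic energy at B3LYP-D3/TZVP in the gas phase (above the reactant as the data set optimised it on its own) lies 18.3 kcal/mol under the calculated value.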